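The forecaster reasoned from the reaction `CC(=O)[N-:6]/[N+:3](C)=[N:7]/C.CO/[CH:4]=[CH:2]/C>>CO[C@H:4]1[N:6](C(C)=O)[N:3](C)[N:7](C)[C@@H:2]1C` that the methoxy group on C4 would push electron density onto C2. The step drawn here, read from left to right, is a 1,3-dipolar cycloaddition of an azimine to an alkene. Partner A is `C/[N:7]=[N+:3](\C)[N-:6]C(C)=O`, which bears N3, N6 and N7, and partner B is `C/[CH:2]=[CH:4]/OC`, which bears C2 and C4.

Read off the drawing, N6 carries the acetyl group and the formal negative charge, N3 carries the formal positive charge and a methyl group, and N7 carries another methyl group. C4 bears the methoxy group and C2 bears a methyl group. The product is a ring of five atoms, closed through N6, N3, N7, C2 and C4. Two bonds form, N7-C2 and N6-C4, while N7-N3 and C2-C4 each drop to a single bond.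

The forecaster thought that C2 would be the nucleophilic carbon of partner B. It reasoned that N7 would be the electrophilic end of partner A. It expected the natural pairing to be C2 reaching toward N7, with N6 and C4 lagging. The forecaster argued that the acetyl group would delocalize the charge on N6, and it inferred that N6 would be less eager to pyramidalize. The forecaster expected N6-C4 to stay long at the transition state because of that delocalization. It expected a clearly asynchronous transition state, with N7-C2 noticeably shorter than N6-C4. The forecaster judged that the shorter bond would be far enough along to make the transition state central overall. The forecaster reasoned that no bond would break outright, and it thought that the barrier would depend on how well the two pi systems overlap. The forecaster assumed a high-energy azimine with a small gap to partner B, and it concluded that these should keep the barrier down.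

The calculation takes these matters in turn, beginning with the shape of the path. The path has a single stage. Attention then goes to the saddle point and to the bond between N7 and C2. There the optimised structure has an N7-C2 distance of 2.10 Å at the transition state, and the forecast of 2.08 Å for N7-C2 was 0.02 Å too short, which counts as a hit. The same structure carries an N6-C4 distance of 2.13 Å. The forecast of 2.38 Å for N6-C4 was 0.25 Å too long. N7-C2 at the transition state, 2.10 Å, and N6-C4, 2.13 Å, are about the same. The product end of the path has an N7-C2 distance of 1.46 Å at the product end of the path and an N6-C4 distance of 1.46 Å.

Bond orders describe the electrons at the saddle point. The charges are IAO charges and the bond orders are of Wiberg's kind, in the IAO basis, at B3LYP-D3(BJ)/def2-SVP. Between the two partners, the computed structure shows a bond order of 0.42 for N7-C2 at the transition state and a bond order of 0.34 for N6-C4. Within partner A and partner B, the same structure has a bond order of 1.31 for N7-N3, a bond order of 1.37 for C2-C4 and a bond order of 1.17 for N3-N6. Expressed as progress, N7-C2 stands at 42% of its change in bond order, and N6-C4 stands at 35% of its change in bond order. The two forming bonds have made 39% of their change in bond order on average. The blind forecast that the transition state would be central does not hold: the saddle point is early.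

The frontier orbitals of the two partners come next. On one side stand the HOMO of partner A at -6.4 eV at B3LYP-D3(BJ)/def2-SVP and the LUMO of partner A at -2.1 eV at B3LYP-D3(BJ)/def2-SVP. On the other side stand the HOMO of partner B at -6.0 eV at B3LYP-D3(BJ)/def2-SVP and the LUMO of partner B at 1.1 eV at B3LYP-D3(BJ)/def2-SVP. The gap from the HOMO of partner A to the LUMO of partner B at B3LYP-D3(BJ)/def2-SVP, 7.5 eV, is larger than the gap from the HOMO of partner B to the LUMO of partner A at B3LYP-D3(BJ)/def2-SVP, 3.9 eV.

Energies are the remaining question. What follows is enthalpy at ωB97M-V/def2-TZVP on geometries from B3LYP-D3(BJ)/def2-SVP in the gas phase wherever nothing else is named, with each barrier counted from the complex of the two partners. This step's numbers are for its endo transition state, which lies above the exo one. Endo and exo go by the alkene's methyl group here, and not by its ether group. Across the whole step the calculation arrives at a reaction energy in enthalpy between the minima at the two ends of the path at ωB97M-V/def2-TZVP//B3LYP-D3(BJ)/def2-SVP in the gas phase that comes to -31.8 kcal/mol. For the barrier, the calculation returns a barrier in enthalpy above the complex of the two partners at ωB97M-V/def2-TZVP//B3LYP-D3(BJ)/def2-SVP in the gas phase that comes to 19.5 kcal/mol. The blind forecast of 15.0 kcal/mol for the barrier in enthalpy above the complex of the two partners at ωB97M-V/def2-TZVP//B3LYP-D3(BJ)/def2-SVP in the gas phase was 4.5 kcal/mol too low.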